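`Clc1ccccc1[CH2:4]/[CH:11]=[CH:8]\[CH:6]=[CH:1]/[CH:3]=[CH2:2]>>Clc1ccccc1/[CH:4]=[CH:11]/[CH:8]=[CH:6]\[CH:1]=[CH:3]/[CH3:2]`

`Fc1ccc([CH2:4]/[CH:11]=[CH:8]\[CH:6]=[CH:1]/[CH:3]=[CH2:2])cc1>>Fc1ccc(/[CH:4]=[CH:11]/[CH:8]=[CH:6]\[CH:1]=[CH:3]/[CH3:2])cc1`

One class holds both reactions shown: taken from left to right as drawn, either one is a [1,7]-sigmatropic hydrogen shift.

One thing separates the two drawings: the 2-chlorophenyl member has a chlorine on the ring carbon beside the one bonded to C4, and the 4-fluorophenyl member has a fluorine on the ring carbon opposite that one. The left-hand side of each member is an open chain with the halogenated benzene ring at one end. C4 holds that ring and H4, and a single bond joins it to C11. Three carbon-carbon double bonds then run along the chain, C11-C8, C6-C1 and C3-C2, ending in the methylene carbon C2. The right-hand side is again an open chain with three double bonds, now with a methyl group at C2. H4-C2 forms and H4-C4 breaks. C4-C11, C8-C6 and C1-C3 each rise to a double bond. C11-C8, C6-C1 and C3-C2 each drop to a single bond. On the left-hand side the ring stands on the carbon holding H4; on the right-hand side it stands on a doubly bonded C4. The halogen stands away from the atoms whose bonds change on both sides: its ring carbon is two bonds from C4 in the 2-chlorophenyl member and four bonds from C4 in the 4-fluorophenyl member.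

The four numbers rest on the structures optimised at B3LYP-D3(BJ)/def2-SVP; the reaction energies compared are electronic ones, for the gas phase; lower means further towards the negative; at 1.0 kcal/mol or less apart, two reaction energies are too close to call; both reaction energies are defined alike: the difference between the reactant and the product, each at its lowest located minimum, with the left-hand side subtracted. The 2-chlorophenyl member's reaction energy at B3LYP-D3(BJ)/def2-SVP amounts to -6.4 kcal/mol, the 4-fluorophenyl member's to -7.8 kcal/mol: the 4-fluorophenyl member is lower in reaction energy by 1.4 kcal/mol. The reaction energies at ωB97M-V/def2-TZVP are -3.4 kcal/mol (the 2-chlorophenyl member) and -4.7 kcal/mol (the 4-fluorophenyl member): the 4-fluorophenyl member is lower in reaction energy by 1.3 kcal/mol. The difference, the 4-fluorophenyl member's reaction energy less the 2-chlorophenyl member's, is what a formal exchange would cost or give: the 4-fluorophenyl member's reaction forwards together with the 2-chlorophenyl member's backwards. On going from B3LYP-D3(BJ)/def2-SVP to ωB97M-V/def2-TZVP the reaction energy of the 2-chlorophenyl member shifts by +3.0 kcal/mol, the one of the 4-fluorophenyl member by +3.1 kcal/mol; with its sign, the difference is -1.4 kcal/mol before and -1.3 kcal/mol after the change, 0.1 kcal/mol apart. For 164 pairs from 66 reactions of the class, this change of level shifts a reaction energy by 0.7 kcal/mol and the difference within a pair by 1.2 kcal/mol, median sizes; in eight pairs out of ten the difference changes by at most 2.3 kcal/mol; of 96 pairs with a lower member at B3LYP-D3(BJ)/def2-SVP, that member is still the lower at ωB97M-V/def2-TZVP in 80, the other one in none, and the call is too close in 16; that count includes this pair. If the pair is a new one of this class, the difference at ωB97M-V/def2-TZVP can be put equal to the one at B3LYP-D3(BJ)/def2-SVP, a rule that is off by 2.3 kcal/mol or less eight times out of ten; in 80 of the 96 ranked pairs the lower member stays the same; in this class one reaction energy alone shifts no more than a difference changes: 0.7 kcal/mol against 1.2 kcal/mol in the median; agreement between the two settings is counted; the accuracy of either level is a separate matter. This pair's own difference changes by 0.1 kcal/mol between the two settings, within the rule's 2.3 kcal/mol; at B3LYP-D3(BJ)/def2-SVP as at ωB97M-V/def2-TZVP, the lower reaction energy belongs to the 4-fluorophenyl member.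

How often such an estimate holds was counted on some computed cases of the class; for further cases it may hold less often.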